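`O=C1CC[N+:9](=[CH2:6])[N-:3]1.C1CC([CH:8]=[CH2:7])C1`

What does replacing the cyclobutyl group on C8 by a dimethylcarbamoyl group do to the barrier and the transition state of this cycloaddition?

The dipole `O=C1CC[N+:9](=[CH2:6])[N-:3]1` has the methylene end C6 doubly bonded to N9, and N3 carries the formal negative charge beside the ring carbonyl group. Each alkene has a terminal methylene C7 doubly bonded to C8, and C8 bears the group that varies. The cyclobutyl member is `O=C1CC[N+:9](=[CH2:6])[N-:3]1.C1CC([CH:8]=[CH2:7])C1>>O=C1CC[N:9]2[CH2:6][C@@H:8](C3CCC3)[CH2:7][N:3]12`, the dimethylcarbamoyl member `O=C1CC[N+:9](=[CH2:6])[N-:3]1.CN(C)C(=O)[CH:8]=[CH2:7]>>CN(C)C(=O)[C@@H:8]1[CH2:6][N:9]2CCC(=O)[N:3]2[CH2:7]1`. Two bonds form, C6-C8 and N3-C7, while C6-N9 and C8-C7 each drop to a single bond. The varied group sits directly on C8, an atom that forms a new bond.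

The forecaster reasoned that a plain alkyl group would leave the alkene essentially unactivated and its barrier relatively high. It expected the dimethylcarbamoyl group to pull the empty orbital of the alkene down considerably. The forecaster judged that a tertiary amide would be a weaker acceptor than an ester but would still activate far more than an alkyl group. It concluded that the dimethylcarbamoyl alkene would have the lower barrier and guessed a size for the gap.

Here the level is ωB97M-V/def2-TZVP//B3LYP-D3(BJ)/def2-SVP in the gas phase, energies are told in electronic energy and a barrier is measured from the separated molecules, save where something else is named. The blind forecast that the dimethylcarbamoyl member would have the lower barrier holds: the barrier in electronic energy above the separated molecules at ωB97M-V/def2-TZVP//B3LYP-D3(BJ)/def2-SVP in the gas phase for the dimethylcarbamoyl member, 2.8 kcal/mol, is lower than that for the cyclobutyl member, 10.7 kcal/mol. On the size of the gap, the blind forecast of 4.0 kcal/mol for the gap by which the dimethylcarbamoyl member would lie below the other, both barriers taken in electronic energy above the separated molecules at ωB97M-V/def2-TZVP//B3LYP-D3(BJ)/def2-SVP in the gas phase, came out 3.9 kcal/mol too small. From one member to the other, the barrier in electronic energy above the separated molecules at ωB97M-V/def2-TZVP//B3LYP-D3(BJ)/def2-SVP in the gas phase of the cyclobutyl member lies 7.9 kcal/mol above that of the dimethylcarbamoyl member.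

Now the two transition states, one bond at a time. By bond order is meant the Wiberg bond order in the IAO basis, by charge the IAO charge, at B3LYP-D3(BJ)/def2-SVP. The group stands on C8, and the bond to ask about next is C6-C8. C6-C8 at the transition state of the cyclobutyl member, 2.16 Å, is shorter than that bond at the transition state of the dimethylcarbamoyl member, 2.25 Å. The other new bond joins N3 to C7, at the end of the alkene that carries no group. N3-C7 at the transition state of the cyclobutyl member, 2.22 Å, is longer than that bond at the transition state of the dimethylcarbamoyl member, 2.03 Å. As for the place on the path, the transition state is early in both members.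

Now the charges on the four atoms that form the new bonds. At the atom that bears the group, the charge on C8 at the transition state of the cyclobutyl member, -0.17 e, is more positive than that at the transition state of the dimethylcarbamoyl member, -0.26 e. At its neighbour in the alkene, the charge on C7 at the transition state of the dimethylcarbamoyl member, -0.19 e, is more positive than that at the transition state of the cyclobutyl member, -0.24 e. At the two ends of the dipole, the charge on N3 at the transition state of the dimethylcarbamoyl member, -0.26 e, is more positive than that at the transition state of the cyclobutyl member, -0.29 e, and the charge on C6 at the transition state of the dimethylcarbamoyl member, -0.16 e, and that at the transition state of the cyclobutyl member, -0.17 e, are about the same.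

Where the step ends, the two products differ only in the group on C8. The reaction energy in electronic energy between the separate, relaxed molecules of the two sides at ωB97M-V/def2-TZVP//B3LYP-D3(BJ)/def2-SVP in the gas phase for the dimethylcarbamoyl member, -45.1 kcal/mol, and that for the cyclobutyl member, -45.4 kcal/mol, are about the same. A second pair of barriers stands beside the first. The barrier in electronic energy above the separated molecules at B3LYP-D3(BJ)/def2-SVP in the gas phase for the dimethylcarbamoyl member, -2.1 kcal/mol, is lower than that for the cyclobutyl member, 6.1 kcal/mol.

Does the C6-C8 distance at the transition state go along with the barrier in this pair?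

In this pair the lower barrier in electronic energy above the separated molecules at ωB97M-V/def2-TZVP//B3LYP-D3(BJ)/def2-SVP in the gas phase goes with the longer C6-C8 distance at the transition state.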